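The case pairs `C=CC[N+:2](=[CH2:3])[O-:6]` with `[CH2:9]=[C:1](C)OC`, and the structures as drawn already say which groups surround the reacting atoms. In the first partner a positively charged nitrogen, N2, carries three things: an allyl group, a terminal methylene carbon C3 joined to it by a double bond, and the negatively charged oxygen O6. C3 bears only hydrogens. In the second partner the double bond C1-C9 is unevenly substituted. C1 carries both a methyl group and a methoxy group, while C9 is an unsubstituted methylene end. The allyl double bond of the first partner appears unchanged in the product.

With labels the transformation is `C=CC[N+:2](=[CH2:3])[O-:6].CO[C:1](C)=[CH2:9]>>C=CC[N:2]1[CH2:3][C@:1](C)(OC)[CH2:9][O:6]1`. Two bonds form: C3-C1 is a new bond between carbons, and O6-C9 is a new bond between oxygen and the methylene end. C3-N2 drops to a single bond, and C1-C9 drops to a single bond as well. The product `C=CC[N:2]1[CH2:3][C@:1](C)(OC)[CH2:9][O:6]1` holds a five-membered ring in which nitrogen and oxygen remain neighbours, and C1 has become a quaternary stereocentre that keeps its methyl and methoxy groups. In the calculation the reacting atoms at the transition state form a ring of five atoms, and the arrangement is exo. Endo and exo go by the alkene's methyl group here, and not by its ether group.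

The drawings leave several matters open. How many stages does the bond reorganisation take? Where on the path does the transition state lie? How long are the two new bonds there, and how high is the energy? What remains to be done close to the product end?

Two conventions are needed for what follows: bond orders are Wiberg bond orders in the IAO basis and charges are IAO charges; and the level is B3LYP-D3(BJ)/def2-SVP in the gas phase and the energies are given in electronic energy, unless something else is named; a barrier is counted from the complex of the two partners.

On the number of stages, along the path the bonds change in one stage. As for the location of the saddle point, the transition state comes at 49% of the stretch of the path in which the bonds change, and judged by how far the bond changes have come, the transition state is early.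

The two contacts C3-C1 and O6-C9 are worth inspecting at the top of the profile: at 50% of the stretch of the path in which the bonds change the electronic energy at B3LYP-D3(BJ)/def2-SVP in the gas phase is 17.9 kcal/mol above the complex of the two partners, with C3-C1 at 2.09 Å (bond order 0.43), O6-C9 at 2.13 Å (0.37). Each new bond also has its own marker of progress: C3-C1 is half changed at 54% of the stretch of the path in which the bonds change, and O6-C9 is half changed at 58% of that stretch.

For the height of the climb the optimised path yields a barrier of 17.9 kcal/mol in electronic energy above the complex of the two partners at B3LYP-D3(BJ)/def2-SVP in the gas phase. A single-point treatment on the same geometries returns a barrier of 21.1 kcal/mol in electronic energy above the complex of the two partners at ωB97M-V/def2-TZVP//B3LYP-D3(BJ)/def2-SVP in the gas phase.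

What is left to look at is the product end of the stretch, where the question is what lengths and bond orders the two ring-closing contacts have reached and where the energy stands relative to the starting complex: at 98% of the stretch of the path in which the bonds change the electronic energy at B3LYP-D3(BJ)/def2-SVP in the gas phase is 13.4 kcal/mol below the complex of the two partners, with C3-C1 at 1.59 Å (bond order 0.92), O6-C9 at 1.60 Å (0.88).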